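`Br[C:8]#[N+:2][O-:9].O=C1CCC[CH:3]=[C:6]1Cl`

Two bonds have to be made: C8-C6 forms and O9-C3 forms. No bond is cut outright. What is there to start from? One partner is `Br[C:8]#[N+:2][O-:9]`, a chain of three reacting atoms in which C8 carries the bromine, N2 the positive formal charge and O9 the negative one. The other partner is `O=C1CCC[CH:3]=[C:6]1Cl`, a six-membered ring with a keto group, where C6 carries the chlorine and C3 a hydrogen. The two ends of the chain, C8 and O9, meet the two carbons of the double bond. As drawn, C8-N2 drops to a double bond and C6-C3 drops to a single bond. The product is `O=C1CCC[C@H:3]2[O:9][N:2]=[C:8](Br)[C@@:6]12Cl`, with a new ring fused onto the old one. At the saddle point the reacting atoms form a ring of five atoms.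

What has to be known before a barrier height means anything? The convention has to be fixed: barriers are counted from the separated molecules; unless something else is named they are given in electronic energy, in the gas phase, at B3LYP-D3(BJ)/def2-SVP. The saddle point and the minima on both sides were optimised at that level, and every other level is a single point on those geometries.

How firmly does the barrier stand once the level is exchanged? The same functional with the other basis set comes up for inspection, and set against B3LYP-D3(BJ)/def2-SVP, B3LYP-D3(BJ)/def2-TZVP//B3LYP-D3(BJ)/def2-SVP raises the barrier, counted from the separated molecules, by 2.5 kcal/mol, both in electronic energy in the gas phase. What does the remaining level do? Here, set against B3LYP-D3(BJ)/def2-SVP, ωB97X-D/def2-SVP//B3LYP-D3(BJ)/def2-SVP raises the barrier, counted from the separated molecules, by 5.5 kcal/mol, both in electronic energy in the gas phase.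

With the shifts known, how high is the barrier itself in each case? For this addition, the barrier in electronic energy above the separated molecules in the gas phase, always with the saddle point and the minima on both sides as optimised at B3LYP-D3(BJ)/def2-SVP, comes to 4.4 kcal/mol at B3LYP-D3(BJ)/def2-SVP, 6.9 kcal/mol at B3LYP-D3(BJ)/def2-TZVP and 10.0 kcal/mol at ωB97X-D/def2-SVP.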